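`CC[C:8]#[N+:2][O-:3].N#C/[CH:1]=[CH:9]/Cl`

What does replacing the chlorine on C9 of the alkene with a methoxy group do to the barrier and the transition state of its cycloaddition with the nitrile oxide `CC[C:8]#[N+:2][O-:3]`?

The two alkenes are `N#C/[CH:1]=[CH:9]/Cl` in the chloro member and `CO/[CH:9]=[CH:1]/C#N` in the methoxy member. In both, C1 bears the cyano group and C9 bears the varied group. The nitrile oxide offers C8, which carries the ethyl group, and O3 at its two ends, with N2 between them. In both members C8-C9 and O3-C1 form, C9-C1 drops to a single bond, C8-N2 drops to a double bond, and a five-membered ring closes. The varied group thus sits directly on an atom that gains a bond.

From the structures alone, the forecaster reasoned that chlorine would leave the alkene electron-poor and only modestly conjugated. It reasoned that the pi bond of that alkene would be easy to break. The forecaster expected methoxy to act as a strong lone-pair donor opposite the cyano group, and it expected a ground state stabilised by that conjugation. The forecaster argued that this stabilisation would have to be surrendered once C9 pyramidalized. It judged that this loss would outweigh what it mistook for a polarity match between C9 and C8, which are in fact the electrophilic ends of the alkene and the nitrile oxide. The forecaster concluded that the chloro member should have the lower barrier, and it guessed a definite gap between the two.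

Unless something else is named, an energy here is an electronic energy at ωB97M-V/def2-TZVP on geometries from B3LYP-D3(BJ)/def2-SVP in the gas phase, and a barrier is counted from the separated molecules. The blind forecast that the chloro member would have the lower barrier holds: the barrier in electronic energy above the separated molecules at ωB97M-V/def2-TZVP//B3LYP-D3(BJ)/def2-SVP in the gas phase for the chloro member, 13.9 kcal/mol, is lower than that for the methoxy member, 18.9 kcal/mol. As for the size of the gap, the blind forecast of 3.0 kcal/mol for the gap by which the chloro member would lie below the other, both barriers taken in electronic energy above the separated molecules at ωB97M-V/def2-TZVP//B3LYP-D3(BJ)/def2-SVP in the gas phase, came out 2.0 kcal/mol too small, which counts as a hit. In the calculation the barrier in electronic energy above the separated molecules at ωB97M-V/def2-TZVP//B3LYP-D3(BJ)/def2-SVP in the gas phase of the chloro member lies 5.0 kcal/mol below that of the methoxy member. The barrier in electronic energy above the separated molecules at B3LYP-D3(BJ)/def2-SVP in the gas phase for the methoxy member, 13.6 kcal/mol, is higher than that for the chloro member, 8.7 kcal/mol.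

Now each member's transition state, one forming bond at a time. By bond order is meant the Wiberg bond order in the IAO basis, by charge the IAO charge, at B3LYP-D3(BJ)/def2-SVP. The varied group stands on C9. The next bond to ask about is C8-C9. C8-C9 at the transition state of the methoxy member, 2.04 Å, is shorter than that bond at the transition state of the chloro member, 2.11 Å. The other new bond joins O3 to C1, and the two ends of the nitrile oxide come up with it. The two members are about the same in the O3-C1 distance, the charge on C8 and the charge on O3, all at the transition state. Within the methoxy member, at the transition state of the methoxy member, C8-C9 is further along than O3-C1. Along the path, the transition state is early in both members.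

The step ends in the five-membered ring. Here the reaction energy in electronic energy between the separate, relaxed molecules of the two sides at ωB97M-V/def2-TZVP//B3LYP-D3(BJ)/def2-SVP in the gas phase for the methoxy member, -36.7 kcal/mol, is higher than that for the chloro member, -43.6 kcal/mol.

That leaves the two alkene carbons. C9 carries the varied group. The charge on C9 at the transition state of the chloro member, -0.14 e, is more negative than that at the transition state of the methoxy member, 0.08 e. C1 carries the cyano group. The charge on C1 at the transition state of the methoxy member, -0.22 e, is more negative than that at the transition state of the chloro member, -0.17 e. Does the charge on C1 at the transition state go along with the barrier here?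

In this pair the lower barrier in electronic energy above the separated molecules at ωB97M-V/def2-TZVP//B3LYP-D3(BJ)/def2-SVP in the gas phase goes with the less negative charge on C1 at the transition state.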